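Three bonds have to change in `CC[S+:7]([CH2:4][CH3:9])[CH-:2]c1ccc(Br)cc1>>[CH2:9]=[CH2:4].CC[S:7][CH2:2]c1ccc(Br)cc1`: H9-C2 forms, H9-C9 breaks and C4-S7 breaks.

The step drawn here, read from left to right, is an alpha',beta elimination of a free sulfonium ylide over five centres, the ylide carbon taking the beta hydrogen, giving an alkene and a sulfide.

The reactant is neutral overall, with a positive formal charge on S7 and a negative formal charge on the directly bonded C2. S7 carries three carbon substituents: C2, an unlabelled ethyl group, and a second ethyl group whose methylene carbon is C4. C9 is the methyl carbon of that second group, bonded to C4, and H9 is one of the three hydrogens on C9. C2 bears a single hydrogen and a phenyl ring with bromine para to it. In the drawing, C9 and C2 are linked only through C4 and S7. New in the products are ethene, in which C9-C4 rises to a double bond, and H9 as a further hydrogen on C2. S7 has lost its formal charge and is the sulfur of a sulfide, and C2, now a neutral methylene carbon, joins it to the bromophenyl ring.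

Harmonic frequencies, geometries and energies all come from B3LYP-D3(BJ)/def2-SVP, gas phase; both barriers are heights above the reactant at its lowest located minimum; throughout this class one molecule passes through the saddle point.

No vibration is ever at rest; what all of them keep at absolute zero is the zero-point energy, and its change enters the barrier.

-2.5 kcal/mol: that is the correction of this step, whose barrier is 13.8 kcal/mol in electronic energy and 11.3 kcal/mol with zero-point energy.

In the 62 steps counted for this class the median correction is -2.2 kcal/mol, four in five from -2.4 kcal/mol to -1.9 kcal/mol; this step's correction lies under that range.

Expect a further step's barrier with zero-point energy to be its electronic barrier less 2.2 kcal/mol, with a margin of 0.3 kcal/mol, as in at least four of five counted steps of the class.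

13.8 kcal/mol less 2.2 kcal/mol leaves 11.6 kcal/mol; computed: 11.3 kcal/mol; the gap, 0.3 kcal/mol, lies inside the margin; the margin is the longer of that range's two sides from the median, so a step beyond the end nearer the median can still lie inside it. B3LYP-D3(BJ)/def2-SVP puts this step's electronic barrier too low: on the same geometries ωB97M-V/def2-TZVP gives 23.5 kcal/mol.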